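Two bonds have to break in `C[C@@H:6]1[N:5]=[N:3][CH2:7][CH:1]=[C:2]1Oc1ccccc1>>C/[CH:6]=[C:2](/Oc1ccccc1)[CH:1]=[CH2:7].[N:5]#[N:3]`: C6-N5 and C7-N3, and no bond between atoms that were previously unbonded has to be made. The reactant is a six-membered ring of four carbon atoms and two adjacent nitrogen atoms, with a double bond between the nitrogens. N5 is bonded to C6, a stereogenic ring carbon that bears a methyl group and one hydrogen. N3 is bonded to C7, a methylene carbon. C7 is joined to C1, which carries one hydrogen and is double-bonded to C2. C2 bears a phenoxy group through its oxygen and closes the ring by its bond to C6. Loss of both ring bonds to nitrogen opens the ring and releases N5 and N3 as dinitrogen, in which N3-N5 rises to a triple bond. The carbon chain left behind is an open diene: C6-C2 and C1-C7 rise to double bonds, and C2-C1 drops to a single bond. C7 is now a terminal methylene end, and the methyl group on C6 and the phenoxy group on C2 are drawn on opposite sides of the new C6-C2 double bond.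

We have computed 42 reactions of this reaction's class ourselves and counted them into a card (the numbers of one class's reactions, counted together); as drawn, each of them is a retro-Diels-Alder loss of dinitrogen from a 3,6-dihydropyridazine to a diene; these reactions all start from a 3,6-dihydropyridazine with groups beside nitrogen and on the double bond; for each the path counted is the one that forms the new stereogenic double bond in the (E) form. Energies are electronic energies at ωB97M-V/def2-TZVP//B3LYP-D3(BJ)/def2-SVP in the gas phase; a barrier counts from the minimum at the reactant end of the path. The card's median barrier is 12.5 kcal/mol, and eight of ten of its barriers lie between 9.9 kcal/mol and 16.7 kcal/mol. Estimating each member by the median of all the others gives a mean absolute error of 2.3 kcal/mol, and 45% of the members come out within two kcal/mol. For this reaction, left out of the count, the card says 12.3 kcal/mol. 14.6 kcal/mol is the barrier from this reaction's own calculation. This reaction's barrier falls inside the span of eight of ten of the card's barriers. By 2.3 kcal/mol the estimate is too low: a miss about as large as the card's mean error, 2.3 kcal/mol. For the two breaking bonds the card keeps two counts: one of the shorter and one of the longer in each reaction; at the saddle point, the card has the shorter breaking bond (C7-N3 here) between 1.66 Å and 1.85 Å in eight of ten reactions and estimates 1.76 Å; calculated: 1.84 Å; the card has the longer breaking bond (C6-N5 here) between 1.85 Å and 1.96 Å in eight of ten reactions and estimates 1.89 Å; calculated: 1.88 Å.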